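The first molecule, `c1ccc([N+:7](=[CH2:6])[O-:3])cc1`, is a nitrone. Its C6 is a bare methylene end, doubly bonded to N7. N7 bears the phenyl group and O3, and the drawing puts a positive formal charge on N7 and a negative one on O3. The second molecule, `COCC[C:9]#[CH:8]`, is a terminal alkyne. C8 carries one hydrogen. C9 carries a chain that ends in a methoxy group, and two methylene groups separate the ether oxygen of that chain from C9.

Which bonds have to change? The atoms C6, N7 and O3 add across the triple bond, and a ring of five atoms closes. Two orientations exist, and each makes two new bonds. The first puts the substituted carbon at oxygen: `c1ccc([N+:7](=[CH2:6])[O-:3])cc1.COCC[C:9]#[CH:8]>>COCC[C:9]1=[CH:8][CH2:6][N:7](c2ccccc2)[O:3]1`. Here C6-C8 forms and O3-C9 forms, giving `COCCC1=CCN(c2ccccc2)O1`. The second puts the substituted carbon at carbon: `c1ccc([N+:7](=[CH2:6])[O-:3])cc1.COCC[C:9]#[CH:8]>>COCC[C:9]1=[CH:8][O:3][N:7](c2ccccc2)[CH2:6]1`. Here C6-C9 forms and O3-C8 forms, giving `COCC[C:9]1=[CH:8][O:3][N:7](c2ccccc2)[CH2:6]1`. On either path C6-N7 drops to a single bond and C8-C9 drops from a triple to a double bond. In the first product O3 is bonded to the chain-bearing carbon, and in the second O3 is bonded to the carbon that bears hydrogen.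

What would one forecast from the structures alone? The forecaster judged that the chain would be almost neutral electronically. It reasoned that the contest would then fall to the polarisation of the two molecules and to the room around the two new bonds. The forecaster reasoned that C6 would be the electrophilic end of the nitrone and O3 the nucleophilic end. It expected C8 to be the nucleophilic and accessible end of the alkyne, and C9 should be the better acceptor site. The forecaster argued that pairing C6 with C8 and O3 with C9 would satisfy the orbitals and the demand for room at once. It thought that the long carbon-oxygen bond would suit the substituted carbon. The other orientation would push the chain into the forming carbon-carbon region next to the nitrogen, and it would pair the ends against their natural polarity. The forecaster expected that the substituted carbon at oxygen path would have the lower barrier.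

What follows is electronic energy at ωB97M-V/def2-TZVP on geometries from B3LYP-D3(BJ)/def2-SVP in the gas phase, with each barrier counted from the separated molecules, wherever nothing else is named. Now the two barriers. The blind forecast that the substituted carbon at oxygen path would have the lower barrier does not hold: the barrier in electronic energy above the separated molecules at ωB97M-V/def2-TZVP//B3LYP-D3(BJ)/def2-SVP in the gas phase on the substituted carbon at carbon path, 9.8 kcal/mol, and that on the substituted carbon at oxygen path, 10.5 kcal/mol, are about the same.

How wide is the gap between the two saddle points? The barrier in electronic energy above the separated molecules at ωB97M-V/def2-TZVP//B3LYP-D3(BJ)/def2-SVP in the gas phase of the substituted carbon at oxygen path and that of the substituted carbon at carbon path lie 0.7 kcal/mol apart, which counts as about the same. The substituted carbon at carbon path and the substituted carbon at oxygen path lie too close to name a winner.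

What do the two transition states look like? In each, the reacting atoms form a ring of five atoms. The charges are IAO charges and the bond orders are of Wiberg's kind, in the IAO basis, at B3LYP-D3(BJ)/def2-SVP. In the calculation, the transition state is early in both paths. Next comes the progress of the forming bonds: the two paths are about the same in the mean share of their change in bond order that the two forming bonds have made and the charge on C6, all at the transition state.

Where, then, do the two structures differ? One measure is the synchronicity of the two forming bonds. The synchronicity at the transition state of the substituted carbon at carbon path, 0.89, is larger than that at the transition state of the substituted carbon at oxygen path, 0.81.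

The charges on the atoms that meet are the other measure, beginning with the nitrone oxygen. The charge on O3 at the transition state of the substituted carbon at carbon path, -0.45 e, is more positive than that at the transition state of the substituted carbon at oxygen path, -0.48 e. On the two alkyne carbons, the calculation has -0.08 e on C9 at the transition state of the substituted carbon at carbon path and -0.17 e on C8. The other orientation carries -0.26 e on C8 at the transition state of the substituted carbon at oxygen path and 0.03 e on C9.

What about the two ring products themselves? The reaction energy in electronic energy between the separate, relaxed molecules of the two sides at ωB97M-V/def2-TZVP//B3LYP-D3(BJ)/def2-SVP in the gas phase on the substituted carbon at carbon path, -52.5 kcal/mol, is higher than that on the substituted carbon at oxygen path, -53.6 kcal/mol.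

One more pair of barriers remains, from the method that supplied the geometries. The barrier in electronic energy above the separated molecules at B3LYP-D3(BJ)/def2-SVP in the gas phase on the substituted carbon at oxygen path, 4.9 kcal/mol, is higher than that on the substituted carbon at carbon path, 3.6 kcal/mol.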